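Which groups sit on the reacting atoms, and next to them? In the reaction as drawn, `O=[S@@:9]1[CH2:8][C:4](c2ccccc2F)=[CH:2][CH2:5][O:7]1>>O=[S:9]=[O:7].Fc1ccccc1[C:4](=[CH2:8])[CH:2]=[CH2:5]`, the sulfur S9 carries a doubly bonded oxygen that bears no label, and the carbon C4 carries a phenyl ring with a fluorine in the ortho position.

As drawn, from left to right, this step is a retro-hetero-Diels-Alder loss of sulfur dioxide from a sultine to a diene.

What does the ring of the reactant look like? The reactant `O=[S@@:9]1[CH2:8][C:4](c2ccccc2F)=[CH:2][CH2:5][O:7]1` has a six-membered ring that runs from S9 through C8, C4, C2, C5 and O7 and back to S9. S9 is drawn with a defined configuration. C8 and C5 are methylene carbons, C2 bears one hydrogen and C4 bears none. The one double bond of this ring is C4-C2.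

Which bonds are lost? Two single bonds of the ring break: C8-S9 and C5-O7. They flank the O7-S9 bond, which stays intact, so S9, O7 and the unlabelled oxygen leave the ring as one molecule and the four carbons stay joined as a chain.

What is new in the products? In sulfur dioxide, `O=[S:9]=[O:7]`, O7-S9 rises to a double bond, and S9 now bears two doubly bonded oxygens and no carbon. In the diene, `[CH2:5]=[CH:2][C:4](=[CH2:8])c1ccccc1F`, C8-C4 rises to a double bond, C2-C5 rises to a double bond, and C4-C2 drops to a single bond. C8 and C5 are now methylene ends, and C4 keeps the fluorophenyl group.

Gas phase, electronic energies, barriers from the reactant at its lowest located minimum; the geometries come from B3LYP-D3(BJ)/def2-SVP. This step's barrier is 21.2 kcal/mol at B3LYP/def2-SVP and 19.8 kcal/mol at B3LYP-D3(BJ)/def2-SVP: it moves by -1.4 kcal/mol. Over 96 steps of the class, computed alike, that change has a median of -0.5 kcal/mol; its middle eight tenths run from -2.0 kcal/mol to +0.1 kcal/mol: this step lies inside that span. The class's median move, -0.5 kcal/mol, is small: what counts on a next step of this class computed alike is the allowance: the barrier at B3LYP/def2-SVP with the median added came within 1.5 kcal/mol of the barrier at B3LYP-D3(BJ)/def2-SVP in eight of ten or more of these steps. For this step too the sum came within the allowance: 20.7 kcal/mol, 0.9 kcal/mol from its barrier at B3LYP-D3(BJ)/def2-SVP; without the median added the miss is 1.4 kcal/mol; this step is one of the 96 steps counted.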